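`C[NH:6][C:1](C)(C)[CH2:9][O:8]O`

Bonds on the list: C9-N6 forms, C1-O8 forms, C9-O8 breaks and C1-N6 breaks, all in `C[NH:6][C:1](C)(C)[CH2:9][O:8]O>>C[NH:6][CH2:9][C:1](C)(C)[O:8]O`. In this step, as in every member of its class, a carbon-nitrogen bond forms, a carbon-oxygen bond forms, a carbon-nitrogen bond breaks and a carbon-oxygen bond breaks; the members are steps that start from one molecule, all from two public data sets and recomputed here. Of a structure only the changing bonds, and which of them have an atom in common, decide on membership; 10 non-hydrogen atoms is the largest member's size. The reactant `C[NH:6][C:1](C)(C)[CH2:9][O:8]O` is an open-chain secondary amine that also carries a hydroperoxide group. N6 bears a methyl group, a hydrogen and C1. C1 carries no hydrogen: it bears two methyl groups, N6 and the methylene carbon C9. C9 bears two hydrogens, C1 and O8. O8 is the inner oxygen of the hydroperoxide group, bonded to C9 on one side and on the other to an unlabelled outer oxygen that carries the group's hydrogen. At the saddle point the reacting atoms form a ring of four atoms. The new bonds in the product `C[NH:6][CH2:9][C:1](C)(C)[O:8]O` are C9-N6 and C1-O8. N6 now bears the methyl group, the hydrogen and C9; C9 bears two hydrogens, N6 and C1; C1 bears two methyl groups, C9 and O8; O8 bears C1 and the outer oxygen. Both barriers are electronic energies in the gas phase, counted from the minimum at the reactant end of the path, on geometries from B3LYP-D3(BJ)/def2-SVP. -2.5 kcal/mol: by so much this step's barrier moves from B3LYP-D3(BJ)/def2-SVP, 73.4 kcal/mol, to ωB97M-V/def2-TZVP, 70.9 kcal/mol. For that change the class's median is +1.4 kcal/mol over 107 steps computed alike; eight of ten lie between -1.9 kcal/mol and +6.9 kcal/mol; this step lies under the lower end of that span. The class's median move, +1.4 kcal/mol, is smaller than the allowance, so it is the allowance that counts; for a next step of this class computed alike, add the class's median to its barrier at B3LYP-D3(BJ)/def2-SVP and allow 5.5 kcal/mol either way for the barrier at ωB97M-V/def2-TZVP: the sum lay that near in eight of ten or more of the steps counted. Taken as it is, this step's barrier at B3LYP-D3(BJ)/def2-SVP misses the one at ωB97M-V/def2-TZVP by 2.5 kcal/mol; with the median added it reads 74.8 kcal/mol and misses by 3.9 kcal/mol: within the allowance; on this step the median added makes the miss larger, not smaller; the allowance is the longer of the span's two sides from the median, so a step beyond the end nearer the median can still lie within the allowance. The 107 steps counted include this step.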